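I start with the drawing: `CC(C)[N:1]=[N+:7]=[N-:5].Fc1cc(F)cc(C[C:9]#[CH:6])c1>>CC(C)[n:1]1[n:7][n:5][cH:6][c:9]1Cc1cc(F)cc(F)c1`. N1 carries the isopropyl group and stands at one end of the azide chain. N7 is the middle nitrogen, with the formal plus charge. N5 is the other end, with the formal minus charge. The isopropyl group is the only substituent on the azide. On the alkyne, C6 is the terminal carbon and carries a hydrogen. C9 is the inner carbon and carries the methylene group. That methylene group links it to a benzene ring with two fluorines, both meta to the methylene group.

As drawn, from left to right, this step is a 1,3-dipolar cycloaddition of an azide to an alkyne.

Now the bookkeeping. Two bonds form: N1-C9 and N5-C6. I read the ring of the product in order: N1, N7, N5, C6, C9. That is a ring of five atoms. N1 and C9 are neighbours in it, so the isopropyl group and the methylene group stand on adjacent ring atoms. C6 keeps its hydrogen. N7 gains no bond to carbon. N1-N7 and N7-N5 are the two links of the azide chain, and C9-C6 is the triple bond of the alkyne as drawn. That settles what the structures tell me.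

To follow the path I need two conventions. The level is B3LYP-D3(BJ)/def2-SVP in the gas phase, the energies are given in electronic energy and a barrier is counted from the complex of the two partners, unless something else is named. By bond order is meant the Wiberg bond order in the IAO basis, by charge the IAO charge.

I look at the pairs N1 and C9, N5 and C6. In the calculation, 2% into the stretch of the path in which the bonds change, the electronic energy at B3LYP-D3(BJ)/def2-SVP in the gas phase stands at 12.0 kcal/mol above the complex of the two partners; N1-C9 is 2.47 Å long (bond order 0.07), N5-C6 is 2.48 Å long (0.08).

Where does the transition state lie on the path? In the calculation, 31% of the stretch of the path in which the bonds change lies before the transition state.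

How far have the two forming bonds come there, by bond order? The two forming bonds have made 23% of their change in bond order at the transition state, on average: by that measure (under 40% early, over 60% late) it is early; where it lies on the way, in per cent of the stretch, is another measure.

How high does the transition state stand? The transition state carries a 19.0 kcal/mol barrier in electronic energy above the complex of the two partners at B3LYP-D3(BJ)/def2-SVP in the gas phase. Beside it stands a 23.8 kcal/mol barrier in electronic energy above the complex of the two partners at ωB97M-V/def2-TZVP//B3LYP-D3(BJ)/def2-SVP in the gas phase.

Along the path the bonds change in one stage.

Then I look at the same two pairs of atoms again, N1 and C9, N5 and C6. In the calculation, 75% into the stretch of the path in which the bonds change, the electronic energy at B3LYP-D3(BJ)/def2-SVP in the gas phase stands at 20.5 kcal/mol below the complex of the two partners; N1-C9 is 1.78 Å long (bond order 0.86), N5-C6 is 1.54 Å long (1.07).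

The path goes on beyond the point at 75% of that stretch: the energy there is still 48.2 kcal/mol above the minimum at the product end of the path. The calculation gives a reaction energy that comes to -68.7 kcal/mol in electronic energy between the minima at the two ends of the path at B3LYP-D3(BJ)/def2-SVP in the gas phase.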